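Take the step as drawn, and look at the groups on its reacting atoms: `C[c:1]1nc[cH:8][n:4][n:9]1.COC[C:6]#[CH:5]>>COC[c:6]1[cH:8]cn[c:1](C)[cH:5]1.[N:4]#[N:9]`. What sits on C1? A methyl group, and the ring neighbours of C1 are N9 and the third ring nitrogen. C8 bears a hydrogen and has N4 as a ring neighbour. On the alkyne, C6 carries the methoxymethyl group, and C5, the terminal carbon, carries a hydrogen. The step drawn here, read from left to right, is a Diels-Alder reaction of a triazine or pyridazine with an alkyne in which dinitrogen leaves in the same kinetic step. From the saddle point the path followed at this level leads down to the aromatic ring and dinitrogen and passes the bicyclic adduct's geometry without stopping at a minimum. What molecules do you have on each side? On the left stand a six-membered triazine ring and an open-chain ether with a terminal alkyne at one end. On the right stand a pyridine, which has one ring nitrogen, and dinitrogen. Which bonds are new? C1-C5 and C8-C6 form, and they tie C5 and C6 to the carbons of the old triazine ring. Which bonds are gone? C1-N9 and N4-C8 break, and the dinitrogen molecule on the right consists of N4 and N9. And the alkyne's triple bond? C5-C6 is a ring bond of the pyridine on the right, with C5 bonded to C1 and C6 bonded to C8. The energies are electronic, in the gas phase; the geometries come from B3LYP-D3(BJ)/def2-SVP and stay the same at both levels; a reaction energy is the difference between the separate, relaxed molecules of the two sides. For this step the calculation gives a reaction energy of -96.1 kcal/mol at B3LYP/def2-SVP and of -99.4 kcal/mol at B3LYP-D3(BJ)/def2-SVP; the shift is -3.3 kcal/mol. In this class, with 156 steps counted, the shift has a median of -3.9 kcal/mol, eight of ten from -5.6 kcal/mol to -2.8 kcal/mol; among those counted, this step lies inside that span. For a further step of this class, the estimate of the reaction energy at B3LYP-D3(BJ)/def2-SVP is the value at B3LYP/def2-SVP less 3.9 kcal/mol, with a margin of 1.7 kcal/mol, that span's farthest reach from its median; the margin tells how well the one level can stand in for the other in this class, not how accurate either is. Applied to this step, the rule turns -96.1 kcal/mol into -100.0 kcal/mol (less 3.9 kcal/mol); at B3LYP-D3(BJ)/def2-SVP the calculation gives -99.4 kcal/mol; 0.6 kcal/mol apart, inside the margin.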